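Which bonds change in this amidine, and what does each reacting atom carry?

Let us begin with the groups around the reacting atoms, reading them straight from the drawing: `CCC[N:1]([C:6](C)=O)/[C:2](C)=[N:8]/CC>>CCC/[N:1]=[C:2](\C)[N:8](CC)[C:6](C)=O`. The step drawn here, read from left to right, is a 1,3-shift of an acyl group between the two nitrogens of an amidine.

On the left, N1 is bonded to three carbons: the end of a propyl chain, the acyl carbon C6 and the central carbon C2. C6 carries a methyl group and a carbonyl oxygen, the two making up an acetyl group with it. C2, bonded to both nitrogens, bears a methyl group and is double-bonded to N8. N8 carries an ethyl group. That gives a neutral molecule with an acylated nitrogen on one side of C2 and an unacylated one on the other.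

Now read across to the right. C6-N8 forms and C6-N1 breaks: C6 passes from N1 to N8, taking its methyl group and oxygen with it. N1-C2 rises to a double bond, and C2-N8 drops to a single bond. In the product, N8 bears the ethyl and acetyl groups, and N1 bears the propyl group.

Barriers are told in electronic energy, at B3LYP-D3(BJ)/def2-SVP; a barrier is counted from the reactant at its lowest located minimum; nothing was optimised in a solvent model: the gas-phase geometries are kept, and the energy in such a model is computed on them as they are. For this step the calculation gives a barrier of 29.0 kcal/mol in the gas phase and of 25.6 kcal/mol in a conductor-like polarizable continuum model of acetonitrile: the change of medium shifts the barrier by -3.4 kcal/mol. Looking at all 86 counted steps of this class, the shift of the barrier has -2.1 kcal/mol as its median and -3.8 kcal/mol to -0.8 kcal/mol as the span of eight in ten; this step, itself counted, lies within that span. If a further step of this class is in question, the class's rule gives that step's barrier in the conductor-like model of acetonitrile as the one in the gas phase less 2.1 kcal/mol, in most cases within 1.7 kcal/mol (so far does the span reach from its median); the margin is as wide as the shift scatters in the class and says nothing of a model's accuracy; with 1.7 kcal/mol of margin on 2.1 kcal/mol, eight cases of ten share the sign of the shift, while its size runs from -3.8 kcal/mol to -0.8 kcal/mol. For the step at hand, 29.0 kcal/mol less 2.1 kcal/mol gives 26.9 kcal/mol, beside 25.6 kcal/mol computed in the conductor-like model of acetonitrile, a distance of 1.3 kcal/mol, inside the margin; the barrier in the gas phase, left as it is, lies 3.4 kcal/mol from the value computed in the conductor-like model of acetonitrile.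

How often such an estimate holds was counted on some computed cases of the class; for further cases it may hold less often.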